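Let us put the step on the board and read it from left to right: `FC(F)(F)[C:9]([CH:5]=[CH2:4])=[CH2:6].O=[N+]([O-])[C:1]1=[CH:8]CCC1>>O=[N+]([O-])[C@@:1]12CCC[C@@H:8]1[CH2:4][CH:5]=[C:9](C(F)(F)F)[CH2:6]2`. Two new bonds have to be made, C4-C8 and C6-C1, each joining a methylene end of the four-carbon chain to a carbon of the ring double bond. C4-C5 drops to a single bond, C9-C6 drops to a single bond, and so does C8-C1. Between the two methylene ends, C5-C9 rises to a double bond. The atoms C1, C8, C4, C5, C9 and C6 end up in a new ring of six, fused to the ring of five carbons that we start with. C1 bears the nitro group and C9 the trifluoromethyl group from start to finish.

The step drawn here, read from left to right, is a Diels-Alder reaction. The group on the reacting carbon of the ring sits under the diene's two inner atoms, and the ring that holds the reacting double bond points away from them.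

What do we want to know? How high is the barrier at this saddle point, from where do we count it, and does that number stay put when we change the method on the same geometries? What does a surrounding medium do to it, and where does the step end?

We need a convention before we write any energy on the board: the setting, unless another is named: electronic energy, ωB97M-V/def2-TZVP//B3LYP-D3(BJ)/def2-SVP, the gas phase, with a barrier measured from the separated molecules. On that footing the calculation finds a barrier of 15.2 kcal/mol in electronic energy above the separated molecules at ωB97M-V/def2-TZVP//B3LYP-D3(BJ)/def2-SVP in the gas phase.

The separated molecules are one possible zero. The two partners also sit together in a complex, and that minimum is a starting point of its own. Taken from there, the same saddle point has a barrier of 18.4 kcal/mol in electronic energy above the complex of the two partners at ωB97M-V/def2-TZVP//B3LYP-D3(BJ)/def2-SVP in the gas phase. How far apart do the two zeros lie? Counted from the complex of the two partners the barrier in electronic energy at B3LYP-D3(BJ)/def2-SVP in the gas phase is 4.7 kcal/mol higher than counted from the separated molecules. Keep basis-set superposition in mind: with a double-zeta basis, partners that sit close use each other's basis functions, so the complex and the saddle point both come out a few kcal/mol too low relative to the separated molecules.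

We turn to the method now, and we keep every structure where it is. With the saddle point and the minima on both sides kept as optimised at B3LYP-D3(BJ)/def2-SVP, the barrier in electronic energy above the separated molecules in the gas phase comes to 8.2 kcal/mol at B3LYP-D3(BJ)/def2-SVP, 12.1 kcal/mol at M06-2X/6-311+G(d,p), 6.9 kcal/mol at PBE0-D3(BJ)/def2-SVP, 14.7 kcal/mol at ωB97X-D/6-311+G(d,p) and 15.2 kcal/mol at ωB97M-V/def2-TZVP. Let us line these up against the method that made the geometries. From B3LYP-D3(BJ)/def2-SVP to M06-2X/6-311+G(d,p)//B3LYP-D3(BJ)/def2-SVP the barrier, counted from the separated molecules, rises by 3.9 kcal/mol; both barriers are in electronic energy in the gas phase. Next on the board, from B3LYP-D3(BJ)/def2-SVP to PBE0-D3(BJ)/def2-SVP//B3LYP-D3(BJ)/def2-SVP the barrier, counted from the separated molecules, falls by 1.3 kcal/mol; both barriers are in electronic energy in the gas phase. One more comparison of that kind: from B3LYP-D3(BJ)/def2-SVP to ωB97X-D/6-311+G(d,p)//B3LYP-D3(BJ)/def2-SVP the barrier, counted from the separated molecules, rises by 6.5 kcal/mol; both barriers are in electronic energy in the gas phase.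

Last, we give the molecules surroundings and ask what the barrier does. At B3LYP-D3(BJ)/def2-SVP, in electronic energy, a conductor-like polarizable continuum model of acetonitrile in place of the gas phase lowers the barrier, counted from the separated molecules, by 1.5 kcal/mol. A second model of that medium gives its own answer: at B3LYP-D3(BJ)/def2-SVP, in electronic energy, the SMD (solvation model based on density) continuum model of acetonitrile in place of the gas phase lowers the barrier, counted from the separated molecules, by 1.7 kcal/mol. We repeat the pair for the other medium. At B3LYP-D3(BJ)/def2-SVP, in electronic energy, a conductor-like polarizable continuum model of toluene in place of the gas phase moves the barrier, counted from the separated molecules, by 0.7 kcal/mol: the two values count as about the same. Alongside it, at B3LYP-D3(BJ)/def2-SVP, in electronic energy, the SMD (solvation model based on density) continuum model of toluene in place of the gas phase moves the barrier, counted from the separated molecules, by 0.3 kcal/mol: the two values count as about the same.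

Where does the step lead? The step shows a reaction energy of -43.0 kcal/mol in electronic energy between the minima at the two ends of the path at B3LYP-D3(BJ)/def2-SVP in the gas phase. It also shows a reaction energy of -45.4 kcal/mol in electronic energy between the minima at the two ends of the path at ωB97M-V/def2-TZVP//B3LYP-D3(BJ)/def2-SVP in the gas phase.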